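Two fluorine atoms sit on the reacting carbon of the carbene, one hydrogen sits on one end of the alkyne, and a carbon with three further substituents sits on the other end: `[F:4][C:3][F:2].CC(C)(C(=O)C(F)(F)F)[C:9]#[CH:7]>>CC(C)(C(=O)C(F)(F)F)[C:9]1=[CH:7][C@@:3]1([F:4])[F:2]`. The step drawn here, read from left to right, is an addition of a singlet carbene to an alkyne (a cyclopropene forms). The carbene `[F:4][C:3][F:2]` is one carbon, C3, with F2 and F4 as its only neighbours. The alkyne `CC(C)(C(=O)C(F)(F)F)[C:9]#[CH:7]` has its triple bond between C7 and C9. C7 is the terminal end and carries the hydrogen. C9 is bonded to a carbon that holds two methyl groups and a ketone carbonyl, and the carbonyl carbon in turn bears a trifluoromethyl group. The ketone carbonyl therefore stands with one carbon between it and C9. Two bonds form, C3-C7 and C3-C9, joining the carbene carbon to both alkyne carbons. C7-C9, triple in the alkyne, is a double bond in the product `CC(C)(C(=O)C(F)(F)F)[C:9]1=[CH:7][C@@:3]1([F:4])[F:2]`, a three-membered ring made of C3, C7 and C9. C3 has two neighbours in the carbene and four in the product. C7 and C9 each have three neighbours in the product, against two in the alkyne. Every structure stays as optimised in the gas phase; a solvent model changes the energy alone; all barriers rest on electronic energies from B3LYP-D3(BJ)/def2-SVP; a barrier is counted from the separated molecules. From the gas phase to a conductor-like polarizable continuum model of toluene this step's barrier goes from 5.1 kcal/mol to 5.7 kcal/mol: a change of +0.6 kcal/mol. With 101 steps of this class counted, this change of medium moves the barrier by +0.7 kcal/mol in the median; +0.5 kcal/mol to +1.0 kcal/mol covers eight of ten steps; this step, itself counted, lies within that span. As for a further step of this class, the barrier in the gas phase plus 0.7 kcal/mol serves as the estimate of the one in the conductor-like model of toluene; that estimate has a margin of 0.3 kcal/mol, the farthest that the span runs from its median; that margin is on the change of medium alone. With this step's own numbers the rule reads 5.1 kcal/mol plus 0.7 kcal/mol, or 5.8 kcal/mol; in the conductor-like model of toluene the calculation finds 5.7 kcal/mol; the gap, 0.1 kcal/mol, lies inside the margin; the barrier in the gas phase, left as it is, lies 0.6 kcal/mol from the value computed in the conductor-like model of toluene. With the geometries unchanged, a better level, ωB97M-V/def2-TZVP, gives this step a gas-phase barrier of 12.3 kcal/mol.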